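`C[Si](C)(C)C[CH2:6][CH2:7][O:9][CH:3]=[O:5]>>C[Si](C)(C)C[CH:6]=[CH2:7].[O:9]=[CH:3][OH:5]`

`N#Cc1ccc([CH2:6][CH2:7][O:9][CH:3]=[O:5])cc1>>N#Cc1ccc([CH:6]=[CH2:7])cc1.[O:9]=[CH:3][OH:5]`

Read from left to right, both reactions drawn here are of one class: each is an ester pyrolysis (syn elimination of an acid from a carboxylic or carbonic ester).

Common to both: a formate ester on a two-carbon chain. C3 is the formyl carbon, double-bonded to O5 and single-bonded to O9; O9 sits on C7, and C7 is bonded to C6, which carries H6. The bond changes are also shared. H6-O5 forms, while H6-C6 and C7-O9 break. C6-C7 rises to a double bond, O9-C3 rises to a double bond, and C3-O5 drops to a single bond. At the transition state, H6, O5, C3, O9, C7 and C6 form a ring of six atoms.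

The one change between the reactions is the group on C6, attached directly to the atom whose bond to H6 breaks. In the (trimethylsilyl)methyl member, that group is a methylene joined to a silicon bearing three methyl groups. In the 4-cyanophenyl member, it is a benzene ring bonded to C6 through one ring carbon, with the cyano group on the opposite ring carbon.

Each reaction gives formic acid and a terminal alkene that keeps the group on C6: allyltrimethylsilane for the (trimethylsilyl)methyl member, a cyano-substituted styrene for the 4-cyanophenyl member.

A barrier means, for both members, the height above the reactant at its lowest located minimum; no lower barrier is named where the two lie within 1.0 kcal/mol; both kinds of energy are computed on one set of geometries, optimised at B3LYP-D3(BJ)/def2-SVP, with the harmonic frequencies from there; the level B3LYP-D3(BJ)/def2-SVP and the gas phase apply to every barrier here; 298.15 K and 1 atm, ideal gas, are the conditions of the free energies.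

The (trimethylsilyl)methyl member's barrier stands at 49.3 kcal/mol and the 4-cyanophenyl member's at 44.8 kcal/mol in electronic energy: the 4-cyanophenyl member has the lower barrier, by 4.5 kcal/mol.

The barriers in free energy are 43.4 kcal/mol for the (trimethylsilyl)methyl member and 40.6 kcal/mol for the 4-cyanophenyl member; the 4-cyanophenyl member's is the lower by 2.8 kcal/mol.

With the change of the kind of energy the (trimethylsilyl)methyl member's barrier moves by -5.9 kcal/mol and the 4-cyanophenyl member's by -4.2 kcal/mol; taken as the 4-cyanophenyl member's barrier less the (trimethylsilyl)methyl member's, the gap is -4.5 kcal/mol in electronic energy and -2.8 kcal/mol in free energy, a move of 1.7 kcal/mol.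

Across 204 counted pairs of 220 reactions in this class, 4.7 kcal/mol is the median size of a barrier's move and 0.5 kcal/mol that of a gap's; eight of ten gaps move by 1.2 kcal/mol or less; taken over the 146 pairs whose gap is called in electronic energy: the same order in free energy in 135, the other order in none, too close to call in 11; the class's count takes in this pair too.

As for a further pair of this class, what the gap is in electronic energy serves as the estimate in free energy, and eight of ten stay within 1.2 kcal/mol of that; against a gap's 0.5 kcal/mol, a barrier's own median move is 4.7 kcal/mol: twice as much or more; these numbers are on the change of the kind of energy alone, not on how true the harmonic treatment is.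

This pair's gap moves by 1.7 kcal/mol, beyond the allowance of 1.2 kcal/mol; the 4-cyanophenyl member has the lower barrier in electronic energy and in free energy alike: the order holds.

How often such an estimate holds was counted on some computed cases of the class; for further cases it may hold less often.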